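Start with what sits on the reacting atoms. In `N#C[C:9]#[N+:2][O-:8]` the carbon C9 carries a cyano group and is triply bonded to N2, which bears a formal positive charge; the oxygen O8 on N2 bears the negative one. In `CO/[CH:4]=[CH:1]\C` the alkene carbon C4 carries a methoxy group and C1 carries a methyl group, the two groups drawn on the same side of the double bond.

The product `CO[C@@H:4]1[C:9](C#N)=[N:2][O:8][C@@H:1]1C` is a ring of five atoms as drawn. To get there, C9-C4 forms and O8-C1 forms. C9-N2 drops to a double bond and C4-C1 drops to a single bond. The methoxy carbon ends up next to the cyano-bearing carbon, and the methyl carbon ends up on oxygen. At the saddle point the reacting atoms form a ring of five atoms: C9, N2, O8, C1 and C4.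

The saddle point and the minima on both sides were optimised at B3LYP-D3(BJ)/def2-SVP. For a chemist planning around a number like this, two things are open. How high is the barrier at the geometry's own level, and what do the other levels give for it? How does the reaction energy come out from one level to the next?

A word on conventions before any energy: what follows is electronic energy at B3LYP-D3(BJ)/def2-SVP in the gas phase wherever nothing else is named, with each barrier counted from the separated molecules.

For the climb to the saddle point, with the saddle point and the minima on both sides kept as optimised at B3LYP-D3(BJ)/def2-SVP, the barrier in electronic energy above the separated molecules in the gas phase comes to 9.6 kcal/mol at B3LYP-D3(BJ)/def2-SVP, 13.6 kcal/mol at B3LYP/6-31G(d), 13.3 kcal/mol at M06-2X/6-31G(d), 10.4 kcal/mol at PBE0-D3(BJ)/def2-SVP and 13.8 kcal/mol at ωB97X-D/def2-SVP.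

Now the reaction energies. At the geometry's own level the ring closure comes with a reaction energy of -41.5 kcal/mol in electronic energy between the separate, relaxed molecules of the two sides at B3LYP-D3(BJ)/def2-SVP in the gas phase. The single points come next, beginning with a reaction energy of -40.2 kcal/mol in electronic energy between the separate, relaxed molecules of the two sides at B3LYP/6-31G(d)//B3LYP-D3(BJ)/def2-SVP in the gas phase. Keeping that basis set, the computed value is a reaction energy of -54.5 kcal/mol in electronic energy between the separate, relaxed molecules of the two sides at M06-2X/6-31G(d)//B3LYP-D3(BJ)/def2-SVP in the gas phase. Back on the basis set of the geometry, the result is a reaction energy of -48.0 kcal/mol in electronic energy between the separate, relaxed molecules of the two sides at PBE0-D3(BJ)/def2-SVP//B3LYP-D3(BJ)/def2-SVP in the gas phase. The remaining level returns a reaction energy of -49.3 kcal/mol in electronic energy between the separate, relaxed molecules of the two sides at ωB97X-D/def2-SVP//B3LYP-D3(BJ)/def2-SVP in the gas phase.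

What remains is how each barrier stands against that of the geometry's own level, in the same order of levels. Set against B3LYP-D3(BJ)/def2-SVP, B3LYP/6-31G(d)//B3LYP-D3(BJ)/def2-SVP raises the barrier, counted from the separated molecules, by 4.0 kcal/mol, both in electronic energy in the gas phase. Set against B3LYP-D3(BJ)/def2-SVP, M06-2X/6-31G(d)//B3LYP-D3(BJ)/def2-SVP raises the barrier, counted from the separated molecules, by 3.6 kcal/mol, both in electronic energy in the gas phase. Set against B3LYP-D3(BJ)/def2-SVP, PBE0-D3(BJ)/def2-SVP//B3LYP-D3(BJ)/def2-SVP moves the barrier, counted from the separated molecules, by 0.8 kcal/mol, which counts as about the same, both in electronic energy in the gas phase. Set against B3LYP-D3(BJ)/def2-SVP, ωB97X-D/def2-SVP//B3LYP-D3(BJ)/def2-SVP raises the barrier, counted from the separated molecules, by 4.2 kcal/mol, both in electronic energy in the gas phase.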